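Start with what you can read off the drawing. In `[CH2:4]=[N+:8]=[N-:5]` the carbon C4 carries two hydrogens and is bonded to N8, and N8 is bonded to the terminal nitrogen N5. In `Clc1ccccc1C[C:9]#[CH:3]` the two carbons of the triple bond are C3 and C9. C3 carries a hydrogen and nothing else. C9 carries a methylene group, and that methylene leads to a benzene ring with a chlorine on the neighbouring ring carbon.

What can these two molecules do? The two ends of the first molecule, C4 and N5, can each bond to one alkyne carbon, and you have two ways to pair them. On the path named substituted carbon at carbon, C4-C9 forms and N5-C3 forms: `[CH2:4]=[N+:8]=[N-:5].Clc1ccccc1C[C:9]#[CH:3]>>Clc1ccccc1C[C:9]1=[CH:3][N:5]=[N:8][CH2:4]1`. On the path named substituted carbon at nitrogen, C4-C3 forms and N5-C9 forms: `[CH2:4]=[N+:8]=[N-:5].Clc1ccccc1C[C:9]#[CH:3]>>Clc1ccccc1C[C:9]1=[CH:3][CH2:4][N:8]=[N:5]1`.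

Both paths give a ring of five atoms. In both drawn products C4-N8 drops to a single bond, and the former triple bond between C3 and C9 stands as a double bond. What separates the two products is the neighbour of the substituted carbon: on the substituted carbon at carbon path C9 ends up bonded to C4, and on the other path C9 ends up bonded to N5.

Which pairing would you bet on from the structures alone? The forecaster reasoned that C4 would be the nucleophilic end of the dipole and would reach for C3, the alkyne carbon with the larger orbital coefficient. It argued that N5 would then close onto C9. The forecaster thought that a C4-C9 bond would press the two methylene groups against each other, with the chlorinated ring nearby. The forecaster expected that the substituted carbon at nitrogen path would have the lower barrier.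

For the energies, the level is ωB97M-V/def2-TZVP//B3LYP-D3(BJ)/def2-SVP in the gas phase, the energies are given in electronic energy and a barrier is counted from the separated molecules, unless something else is named. The blind forecast that the substituted carbon at nitrogen path would have the lower barrier does not hold: the barrier in electronic energy above the separated molecules at ωB97M-V/def2-TZVP//B3LYP-D3(BJ)/def2-SVP in the gas phase on the substituted carbon at nitrogen path, 17.2 kcal/mol, and that on the substituted carbon at carbon path, 17.5 kcal/mol, are about the same.

How far apart do the two paths stand? The barrier in electronic energy above the separated molecules at ωB97M-V/def2-TZVP//B3LYP-D3(BJ)/def2-SVP in the gas phase of the substituted carbon at carbon path and that of the substituted carbon at nitrogen path lie 0.3 kcal/mol apart, which counts as about the same. The substituted carbon at nitrogen path and the substituted carbon at carbon path lie too close to name a winner.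

Now look at the ends of the two paths. In the calculation, the reaction energy in electronic energy between the separate, relaxed molecules of the two sides at ωB97M-V/def2-TZVP//B3LYP-D3(BJ)/def2-SVP in the gas phase on the substituted carbon at nitrogen path, -58.0 kcal/mol, is lower than that on the substituted carbon at carbon path, -56.5 kcal/mol.

Where do the two saddle points stand along their paths? The optimised structures answer that directly: the transition state is early in both paths.

What about the electrons and the forming bonds at those points? Here charges are IAO charges and bond orders are Wiberg bond orders in the IAO basis, at B3LYP-D3(BJ)/def2-SVP. The two paths are about the same in the mean share of their change in bond order that the two forming bonds have made, the charge on C4, the charge on N5 and the synchronicity, all at the transition state.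

You can still read the charges on the two alkyne carbons, path by path. The calculation places -0.24 e on C3 at the transition state of the substituted carbon at nitrogen path and -0.06 e on C9. The rival path shows -0.26 e on C3 at the transition state of the substituted carbon at carbon path and -0.05 e on C9.

One more comparison of the two barriers remains for you to set beside the first. The barrier in electronic energy above the separated molecules at B3LYP-D3(BJ)/def2-SVP in the gas phase on the substituted carbon at nitrogen path, 13.9 kcal/mol, and that on the substituted carbon at carbon path, 13.4 kcal/mol, are about the same.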